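The forecaster had the drawing to go on: the structures, the bonds that change, the level and the medium. It had no number of the calculation. The step as drawn runs `CCC[C:1]1=[CH:4][C@H:3]([B:6]2OCCO2)[CH:8]=[CH:2]1>>CCC[C:1]1=[CH:2][C@@H:8]([B:6]2OCCO2)[CH:3]=[CH:4]1`.

As drawn, from left to right, this step is a [1,5]-sigmatropic shift of a boryl group around a cyclopentadiene ring.

The two sides of this step are mirror images of one molecule, which a drawing without stereo marks does not show: the step is degenerate.

Which atoms take part? The ring holds five carbons, in the order C1, C4, C3, C8 and C2. C1 carries the propyl group and is double-bonded to C4. C2 is double-bonded to C8. C3 is the saturated ring carbon and carries B6, and its neighbours in the ring are C4 and C8. B6 itself belongs to a second five-membered ring, closed through two oxygen atoms and two carbons. In the product B6 stands on C8. B6-C3 breaks and B6-C8 forms. C3-C4 rises to a double bond and C2-C1 rises to a double bond. C8-C2 drops to a single bond and C1-C4 drops to a single bond.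

What would one expect from this drawing? The forecaster reasoned that the two ends would match in energy. It concluded that boron should bridge C3 and C8 at equal distances in a central transition state. The forecaster assumed that the empty orbital on boron would carry the shift. It reasoned that donation from the two oxygen atoms into that orbital would weaken boron's grip on the ring and raise the barrier. It judged the bridging geometry easy to reach because the ring would hold C3 and C8 adjacent. The forecaster expected a barrier set by these two opposing influences. It expected B6-C3 and B6-C8 to have the same length at the transition state, both stretched from a normal single bond.

How long are the two boron-carbon contacts at the saddle point? On the reactant side the calculation has B6-C3 measuring 1.58 Å at the reactant end of the path. The optimised saddle point has B6-C3 measuring 1.76 Å at the transition state. The forecast of 2.05 Å for B6-C3 came out 0.29 Å too long.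

The other contact comes next, from the opposite end of the path, with B6-C8 measuring 1.58 Å at the product end of the path. The same saddle point has B6-C8 measuring 1.77 Å at the transition state. The forecast of 2.05 Å for B6-C8 came out 0.28 Å too long. B6-C8 at the transition state, 1.77 Å, and B6-C3, 1.76 Å, are about the same.

Is this structure a saddle point for the boron shift? It carries a single imaginary frequency of 378i cm-1. In that motion, of the stretching of the two forming and breaking bonds in the imaginary mode, B6-C8 makes up 52%, and of the stretching of the two forming and breaking bonds in the imaginary mode, B6-C3 makes up 48%.

How high is the saddle point? What follows is electronic energy at M06-2X/def2-TZVP on geometries from B3LYP-D3(BJ)/def2-SVP in the gas phase, with each barrier counted from the minimum at the reactant end of the path, wherever nothing else is named. The computed climb is a 12.3 kcal/mol barrier at M06-2X/def2-TZVP//B3LYP-D3(BJ)/def2-SVP in the gas phase, in electronic energy, above the minimum at the reactant end of the path. The blind forecast of 18.0 kcal/mol for the barrier in electronic energy above the minimum at the reactant end of the path at M06-2X/def2-TZVP//B3LYP-D3(BJ)/def2-SVP in the gas phase came out 5.7 kcal/mol too high.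

What happens inside the ring on the way up? The charges are IAO charges and the bond orders are of Wiberg's kind, in the IAO basis, at B3LYP-D3(BJ)/def2-SVP. The ring shows a C3-C4 bond order of 1.29 at the transition state and a C2-C1 bond order of 1.42. Beside them stand a C8-C2 bond order of 1.30 and a C1-C4 bond order of 1.43.

And the charges? Boron has a charge of 0.50 e on B6 at the reactant end of the path, then a charge of 0.49 e on B6 at the transition state. The ring carbon it leaves has a charge of -0.26 e on C3 at the reactant end of the path, then a charge of -0.21 e on C3 at the transition state. The ring carbon it reaches has a charge of -0.14 e on C8 at the reactant end of the path, then a charge of -0.20 e on C8 at the transition state.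

Where on the path does the saddle point stand? Along the path the bonds change in one stage. The two boron-carbon contacts show a B6-C8 bond order of 0.51 at the transition state and a B6-C3 bond order of 0.53. B6-C8 has covered 55% of the way to its product bond order, and B6-C3 has covered 44% of the way to its product bond order. The two forming and breaking bonds have made 49% of their change in bond order on average. The blind forecast that the transition state would be central holds: the transition state is central.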